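At the transition state of this addition, how far apart stand the two carbons that are to be joined? Let us put the step on the board: `O=C1O[C@@H]([C@H](CC2=C(C)CCC2=O)[C:4]1=[CH2:6])CC(C)=O.C[CH:5]C>>O=C(C)C[C@@H]1[C@@H]([C:4]([CH2:6][CH:5](C)C)C(=O)O1)CC1C(=O)CCC=1C`. The change drawn is an attack of a carbon radical at the methylene carbon of an alkene that bears a carbonyl group.

Now we read the drawing slowly. The substrate carries a five-membered cyclic ester ring, and that ring holds two side chains, each with a ketone carbonyl group. C4 belongs to this ring and bears the ester carbonyl group; C6 is the methylene carbon on C4. The isopropyl radical brings C5, which carries two methyl groups and the unpaired electron. One bond forms, C6-C5, and C6-C4 becomes single. In the product the unpaired electron sits on C4.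

What do we want to know? How short is C6-C5 at the saddle point? How much of the change in C6-C4 shows up there?

We take the new bond now. The computation finds C6-C5 of length 2.38 Å in the transition state, set beside C6-C5 measuring 1.55 Å at the product end of the path. Next comes the double bond between the methylene carbon and its ring neighbour, where we place three pictures side by side. The optimised structures give C6-C4 at 1.32 Å in the path's first minimum, a C6-C4 distance of 1.34 Å at the transition state and a C6-C4 distance of 1.48 Å at the product end of the path.

Two numbers remain to ask for. How high is the barrier, and where does the step finish? From here on, the scale is gas-phase electronic energy, from the partners' complex. The neural network potential OrbMol v2 gave geometries and energies. This addition has a 3.4 kcal/mol barrier. Across the step we have a reaction energy of -30.7 kcal/mol from start to end of the path. The start is one located arrangement of the partners, in one conformer, which need not be the lowest. The potential was built to copy ωB97M-V/def2-TZVPD.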